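In `CC[C:1](C(=O)OC)=[N+:3]=[N-:8].OC[C:7]#[CH:6]>>CC[C@@:1]1(C(=O)OC)[N:3]=[N:8][CH:6]=[C:7]1CO` two bonds have to be made, C1-C7 and N8-C6. No pair of atoms bonded in the reactants is drawn apart in the product. C1-N3 drops to a single bond, and C7-C6 drops to a double bond. The atoms C1, N3, N8, C6 and C7 form a ring of five atoms at the transition state, in every member of this series.

One partner never changes: `CC[C:1](=[N+:3]=[N-:8])C(=O)OC`. In it C1 bears an ethyl group and the ester group, N3 is the central nitrogen with a formal positive charge, and N8 is the terminal nitrogen with a formal negative charge. The other partner is a terminal alkyne. C6 bears hydrogen throughout, and C7, the carbon that is to be bonded to C1, bears the group that varies. That group therefore stands directly on a reacting atom.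

The drawn structures sort the six members by the atom bound to C7. Carbon occupies that place in the methyl member, `[CH:6]#[C:7]C`, and in the hydroxymethyl member, `[CH:6]#[C:7]CO`, where an oxygen sits on the carbon bound to C7. A halogen occupies it in the chloro member, `[CH:6]#[C:7]Cl`, and in the bromo member, `[CH:6]#[C:7]Br`. In the methoxy member, `[CH:6]#[C:7]OC`, it is an oxygen, and in the methylthio member, `[CH:6]#[C:7]SC`, a sulfur, each of them carrying a methyl group. The product keeps the group on the ring. In `CC[C@:1]1(C(=O)OC)[N:3]=[N:8][CH:6]=[C:7]1OC`, for instance, the ring holds one double bond between C6 and C7 and another between N3 and N8, and C1 has four neighbours, none of them hydrogen.

Three questions are open. How high is the barrier in each member? What else changes from member to member? How evenly do the two new bonds form?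

For the energies that follow, the level is ωB97M-V/def2-TZVP//B3LYP-D3(BJ)/def2-SVP in the gas phase, the energies are given in electronic energy and a barrier is counted from the separated molecules, unless something else is named. The hydroxymethyl and bromo members make a useful opening pair, and the barrier in electronic energy above the separated molecules at ωB97M-V/def2-TZVP//B3LYP-D3(BJ)/def2-SVP in the gas phase for the hydroxymethyl member, 16.6 kcal/mol, and that for the bromo member, 16.4 kcal/mol, are about the same. The chloro and methoxy members come next, and the barrier in electronic energy above the separated molecules at ωB97M-V/def2-TZVP//B3LYP-D3(BJ)/def2-SVP in the gas phase for the chloro member, 17.1 kcal/mol, and that for the methoxy member, 16.2 kcal/mol, are about the same. That leaves the methyl and methylthio members, where the barrier in electronic energy above the separated molecules at ωB97M-V/def2-TZVP//B3LYP-D3(BJ)/def2-SVP in the gas phase for the methyl member, 19.0 kcal/mol, is higher than that for the methylthio member, 15.6 kcal/mol. Over all six, the calculation finds a range of 3.4 kcal/mol between the lowest and the highest value of the barrier in electronic energy above the separated molecules at ωB97M-V/def2-TZVP//B3LYP-D3(BJ)/def2-SVP in the gas phase in the series.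

What separates the two sides of the reaction in each member? In rising order of the reaction energy in electronic energy between the separate, relaxed molecules of the two sides at ωB97M-V/def2-TZVP//B3LYP-D3(BJ)/def2-SVP in the gas phase: the methoxy member, -59.1 kcal/mol; the bromo member, -54.1 kcal/mol, and the chloro member, -53.5 kcal/mol, about the same; the methylthio member, -51.3 kcal/mol, and the hydroxymethyl member, -51.2 kcal/mol, about the same; the methyl member, -48.5 kcal/mol.

The next quantity is a distance at the saddle point, the gap across which N8 meets C6. In rising order of the length of N8-C6 at the transition state: the methylthio member, 2.16 Å, and the methyl member, 2.17 Å, and the hydroxymethyl member, 2.18 Å, about the same; the bromo member, 2.26 Å, and the chloro member, 2.26 Å, about the same; the methoxy member, 2.30 Å. The other new bond involves C7, the carbon that carries the group. The optimised structures have a C1-C7 distance of 2.32 Å at the transition state of the methylthio member and a C1-C7 distance of 2.21 Å at the transition state of the methoxy member.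

Distances are one measure of the two new bonds, and bond orders are another; bond orders are Wiberg bond orders in the IAO basis, at B3LYP-D3(BJ)/def2-SVP. Consider the methyl and hydroxymethyl members. N8-C6 and C1-C7 are about equally far along at the transition state of the methyl member, and at the transition state of the hydroxymethyl member, C1-C7 and N8-C6 are about equally far along. The methylthio member comes next. At the transition state of the methylthio member, N8-C6 and C1-C7 are about equally far along. For the remaining members the computed measure of evenness is a synchronicity of 0.88 at the transition state of the methoxy member, a synchronicity of 0.93 at the transition state of the chloro member and a synchronicity of 0.93 at the transition state of the bromo member.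

How far have the two bonds come at that point? The two forming bonds have made 29% of their change in bond order on average at the transition state of the methyl member, and the two forming bonds have made 26% of their change in bond order on average at the transition state of the methoxy member. As for the place of the saddle point on the path, the transition state is early in all six members.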